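Bonds to make and break, straight off the drawing: `C[C:7]1=[C:1](C=O)[CH2:2][N:8]=[N:5][CH2:6]1>>C[C:7]([C:1](C=O)=[CH2:2])=[CH2:6].[N:8]#[N:5]`. As drawn, from left to right, this step is a retro-Diels-Alder loss of dinitrogen from a 3,6-dihydropyridazine to a diene.

Note to self, the breaks: C2-N8 and C6-N5. The left side is one molecule, a six-membered ring running C7, C1, C2, N8, N5, C6 and back to C7, with a double bond between C1 and C7 and another between N5 and N8. C2 and C6 are the two methylene carbons, one on each nitrogen. C7 carries a methyl group and C1 a formyl group. The right side is two molecules: dinitrogen, made of N8 and N5, and an open-chain diene with the carbon chain C6, C7, C1, C2. C2-C1 rises to a double bond, and C7-C6 rises to a double bond. C1-C7 drops to a single bond. N5-N8 rises to a triple bond.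

Electronic energies in the gas phase are used throughout; only the level of the energy changes: the geometries are those of B3LYP-D3(BJ)/def2-SVP; reaction energies are differences between the separate, relaxed molecules of the two sides. This step's reaction energy is -27.7 kcal/mol at B3LYP-D3(BJ)/def2-SVP and -33.4 kcal/mol at B3LYP-D3(BJ)/def2-TZVP: a shift of -5.7 kcal/mol. For this class (345 counted steps), the median shift is -6.1 kcal/mol and eight of ten fall between -6.6 kcal/mol and -5.5 kcal/mol; this step, one of those counted, lies inside that span. Given a further step of the class, take 6.1 kcal/mol off the value at B3LYP-D3(BJ)/def2-SVP, and the result estimates its reaction energy at B3LYP-D3(BJ)/def2-TZVP, usually to within 0.6 kcal/mol, that span's farthest reach from its median; the margin is on the shift between the two levels alone, not on how accurate either level is. On this step: -27.7 kcal/mol less 6.1 kcal/mol gives -33.8 kcal/mol, against -33.4 kcal/mol at B3LYP-D3(BJ)/def2-TZVP, 0.4 kcal/mol away, inside the margin.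

How often such an estimate holds was counted on some computed cases of the class; for further cases it may hold less often.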